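Which groups sit at the reacting atoms of the step `CC(=O)O[C:7](=[CH2:1])[N-:3][N+:4]#[C:8]c1ccccc1>>CC(=O)O[C:7]1=[N:3][N:4]=[C:8](c2ccccc2)[CH2:1]1`?

As drawn, from left to right, this step is a 1,5-electrocyclisation of an N-vinyl nitrile imine.

A phenyl ring sits on C8, and C8 has N4 as its one other partner, through a triple bond. C1 is a methylene end with two hydrogens, joined by a double bond to C7. C7 bears an acetoxy group through the ester's single-bonded oxygen, and its third partner is N3.

What is the molecule on the left? It is an open chain of five atoms, C1, C7, N3, N4 and C8, capped by the methylene end on one side and the phenyl-bearing carbon on the other. N3 bears a formal negative charge and N4 a formal positive charge, and the two charges are neighbours, so the molecule as a whole is neutral.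

What is the molecule on the right? It is a neutral compound with a five-membered ring of three carbons and two adjacent nitrogens. The ring holds two carbon-nitrogen double bonds, and its methylene group stands between the two ring carbons that carry the substituents.

Which bonds differ between the two sides? C8-C1 is the new bond, and it closes the ring. The drawing has no bond that breaks. C7-C1 drops to a single bond, and N3-C7 rises to a double bond. C8-N4 is drawn triple on the left and double on the right. The formal charges on N3 and N4 are absent from the right side.

Reaction energies are differences between the reactant and the product, each at its lowest located minimum; all energies are electronic energies in the gas phase; one set of geometries, optimised at B3LYP-D3(BJ)/def2-SVP, serves both levels.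

This step's reaction energy is -45.1 kcal/mol at M06-2X/def2-TZVP and -49.7 kcal/mol at ωB97M-V/def2-TZVP: a shift of -4.6 kcal/mol.

For this class (133 counted steps), the shift has its median at -5.8 kcal/mol; -6.5 kcal/mol to -5.1 kcal/mol holds eight of ten; among those counted, this step lies over that span.

For a further step in this class, the class's rule gives its reaction energy at ωB97M-V/def2-TZVP as the one at M06-2X/def2-TZVP less 5.8 kcal/mol, usually to within 0.7 kcal/mol, as far as that span reaches from the median; what the margin covers is the shift's spread among the counted steps, not the error of either level.

This step by the rule: -45.1 kcal/mol less 5.8 kcal/mol comes to -50.9 kcal/mol; the calculation at ωB97M-V/def2-TZVP has -49.7 kcal/mol, 1.2 kcal/mol away, outside the margin.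

How often such an estimate holds was counted on some computed cases of the class; for further cases it may hold less often.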